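Which bonds have to be made and broken, and between which labelled atoms, in `C[C:8]#[N+:5][CH2-:7].CC[C:3](C(F)F)=[O:2]>>CC[C@:3]1(C(F)F)[C:8](C)=[N:5][CH2:7][O:2]1`? The step drawn here, read from left to right, is a 1,3-dipolar cycloaddition of a nitrile ylide to a carbonyl group.

What do you have to make? Two bonds. C8-C3 forms, joining the carbon of the ylide that carries the methyl group to the carbonyl carbon. C7-O2 forms, joining the methylene end of the ylide to the carbonyl oxygen. And what do you have to break? You lose no bond outright: C3-O2 drops to a single bond, and the carbon-nitrogen triple bond of the ylide appears as a double bond on the right.

Now look at each molecule. On the left you have two. In the ylide, `C[C:8]#[N+:5][CH2-:7]`, the formal positive charge stands on N5 and the formal negative charge on C7. The ketone, `CC[C:3](C(F)F)=[O:2]`, has an ethyl group and a difluoromethyl group on its carbonyl carbon, C3.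

On the right you have one molecule, `CC[C@:3]1(C(F)F)[C:8](C)=[N:5][CH2:7][O:2]1`, and it contains a five-membered ring. Read that ring from the oxygen: O2, C3, C8, N5, C7, and back to O2. Where have the formal charges gone? Neither N5 nor C7 carries one in the product. C3 is now a stereocentre, drawn with one defined configuration.

Both reaction energies are differences between the separate, relaxed molecules of the two sides, product side less reactant side; everything here is at B3LYP-D3(BJ)/def2-SVP in the gas phase, the geometries and harmonic frequencies too; the class is one in which two molecules become one; free energies are for ideal gases at 298.15 K, each species at 1 atm. A correction of +20.5 kcal/mol leads from this step's reaction energy of -60.5 kcal/mol in electronic energy to -40.0 kcal/mol in free energy. Two molecules end as one, so free motion has turned into vibration: the entropy term alone comes to +16.4 kcal/mol; the rest of the correction, +4.1 kcal/mol, is zero-point energy and thermal enthalpy. Leaving the class aside and counting all 22,021 computed steps in which two molecules become one, none larger than 28 non-hydrogen atoms, the median of the corrections is +18.1 kcal/mol and four in five fall between +16.1 kcal/mol and +19.7 kcal/mol; without a class to go by, the estimate is the electronic reaction energy plus 18.1 kcal/mol, give or take 2.0 kcal/mol. That margin comes from the classes counted, most of them cycloadditions, and does not hold for every class: many steps that join two molecules add only about 15 kcal/mol. For the 51 steps counted in this class alone the correction has a median of +19.9 kcal/mol and spans +18.4 kcal/mol to +20.6 kcal/mol in four cases of five; the step told here stands inside that range. For a further step of the class: add 19.9 kcal/mol to its electronic reaction energy to obtain the one in free energy; margin 1.5 kcal/mol, that range's farthest reach from its median; a margin here is on the correction alone, not on the reaction energy's own accuracy. For this step the count of molecules alone leads to -42.4 kcal/mol, the calculation to -40.0 kcal/mol: a gap of 2.4 kcal/mol, outside the count's margin of 2.0 kcal/mol. With the class known, -60.5 kcal/mol plus 19.9 kcal/mol comes to -40.6 kcal/mol, which leaves 0.6 kcal/mol to the computed -40.0 kcal/mol, inside the class's margin of 1.5 kcal/mol; here the class's rule comes nearer.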